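A: The forecaster could see the structures and the bonds that change, along with the level and the medium. It could see no number of the calculation. The step as drawn is `F[C:3]1=[C:10](c2cccnc2)[O:1][C:5](=[O:8])[C:2]1=[O:9]>>[O+:8]#[C-:5].F[C:3]([C:10](c1cccnc1)=[O:1])=[C:2]=[O:9]`.

B: Name it for me.

A: The step drawn here, read from left to right, is a loss of carbon monoxide from a furan-2,3-dione to an alpha-oxoketene.

B: Walk me round the ring.

A: It is a five-membered ring of O1, C5, C2, C3 and C10. C5 bears O8 and C2 bears O9. Fluorine stands on C3 and the pyridyl ring on C10.

B: What has to change?

A: Two bonds break: O1-C5 and C5-C2. C5 leaves with O8. Then O1-C10 rises to a double bond, C3-C10 drops to a single bond, C2-C3 rises to a double bond and C5-O8 rises to a triple bond.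

B: From that alone, what did the forecaster make of the barrier?

A: The forecaster reasoned that the gain of a very stable small molecule would drive the step. It expected the new conjugated alpha-oxoketene to help as well. It concluded that these gains should temper the barrier.

B: And the two breaking bonds?

A: The forecaster mistook C5-C2, a weak bond between two carbonyl carbons, for the stronger bond and reasoned that it would lengthen most. It thought that O1 would retain C5 until late, so that O1-C5 would stay shorter.

B: What about the look of the saddle point?

A: The forecaster pictured both bonds clearly stretched with neither one broken. It concluded that the transition state should be central.

B: Over to the calculation. How high is the climb?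

A: The level is ωB97M-V/def2-TZVP//B3LYP-D3(BJ)/def2-SVP in the gas phase, the energies are given in electronic energy and a barrier is counted from the reactant at its lowest located minimum, unless something else is named. The calculation gives a barrier of 32.8 kcal/mol at ωB97M-V/def2-TZVP//B3LYP-D3(BJ)/def2-SVP in the gas phase, in electronic energy, above the reactant at its lowest located minimum. The blind forecast of 32.0 kcal/mol for the barrier in electronic energy above the reactant at its lowest located minimum at ωB97M-V/def2-TZVP//B3LYP-D3(BJ)/def2-SVP in the gas phase proved 0.8 kcal/mol too low, which counts as a hit.

B: And the balance between the two sides?

A: For the whole step the calculation has a reaction energy of 22.8 kcal/mol at ωB97M-V/def2-TZVP//B3LYP-D3(BJ)/def2-SVP in the gas phase, in electronic energy, between the separate, relaxed molecules of the two sides.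

B: On to the geometry. Take the carbon-oxygen bond.

A: The optimised structures have O1-C5 at 1.39 Å at the reactant end of the path and O1-C5 at 2.25 Å at the transition state. The forecast of 1.85 Å for O1-C5 proved 0.40 Å too short.

B: Now the carbon-carbon bond.

A: Here the structures show C5-C2 at 1.56 Å at the reactant end of the path and C5-C2 at 2.24 Å at the transition state. As for this bond, the forecast of 2.10 Å for C5-C2 proved 0.14 Å too short, which counts as a hit.

B: What motion carries the molecule across the saddle?

A: The saddle point has a single imaginary frequency of 152i cm-1. O1-C5 makes up 28% of the stretching of the two breaking bonds in the imaginary mode, and C5-C2 makes up 72% of the stretching of the two breaking bonds in the imaginary mode.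

B: I want to look at the electrons next. What are your terms?

A: Let me fix them: by bond order is meant the Wiberg bond order in the IAO basis, by charge the IAO charge, at B3LYP-D3(BJ)/def2-SVP.

B: Start with the charges around the departing carbon.

A: At that carbon the calculation has C5 with a charge of 0.47 e at the reactant end of the path and C5 with a charge of 0.23 e at the transition state. At the ring oxygen there are O1 with a charge of -0.31 e at the reactant end of the path and O1 with a charge of -0.42 e at the transition state. At the other end of the breaking carbon-carbon bond stand C2 with a charge of 0.27 e at the reactant end of the path and C2 with a charge of 0.42 e at the transition state.

B: What do the remaining bonds of the ring look like at the saddle point?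

A: The computed structure has an O1-C10 bond order of 1.63, a C2-C3 bond order of 1.44 and a C3-C10 bond order of 1.13. The two terminal oxygens carry a C5-O8 bond order of 2.45 and a C2-O9 bond order of 2.03.

B: How far have the two breaking bonds come?

A: The saddle point shows an O1-C5 bond order of 0.15 and a C5-C2 bond order of 0.24. O1-C5 has covered 86% of the way to its product bond order, and C5-C2 has covered 73% of the way to its product bond order. On average the two breaking bonds stand at 79% of their change in bond order. The pair of breaking bonds comes with a synchronicity of 0.92 at the transition state.

B: Does the path pause anywhere on the way?

A: The path has a single stage, and along the path O1-C5 changes before C5-C2. The forecaster's guess that C5-C2 would lengthen most while O1 retained C5 until late does not hold.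

B: Where on the path does the saddle point stand?

A: The blind forecast that the transition state would be central does not hold: the saddle point is late.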